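A boron atom with two methyl groups sits on a ring carbon that also bears one hydrogen, and a meta-fluorophenyl group sits two ring atoms along from that carbon: `C[B:6](C)[C@@H:2]1[CH:4]=[CH:8][C:9](c2cccc(F)c2)=[CH:5]1>>C[B:6](C)[C@H:4]1[CH:2]=[CH:5][C:9](c2cccc(F)c2)=[CH:8]1`.

The step drawn here, read from left to right, is a [1,5]-sigmatropic shift of a boryl group around a cyclopentadiene ring. The two sides of this step are mirror images of one molecule, which a drawing without stereo marks does not show: the step is degenerate.

The reactant has a five-membered carbon ring. Counted from C2, the ring atoms run C4, C8, C9, C5 and back to C2. C2 is the one saturated ring carbon, bonded to B6, one hydrogen, C4 and C5. The other four ring atoms make up a diene, with a double bond between C4 and C8, a double bond between C9 and C5, and a single bond between C8 and C9. C4, C8 and C5 each bear one hydrogen. C9 bears the fluorophenyl group, whose fluorine stands meta to the bond that joins the two rings. B6 has three carbon neighbours, the two methyl carbons and C2.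

C4, the ring neighbour of C2, is the carbon that receives the boron. B6-C4 forms and B6-C2 breaks. In the ring, C2-C5 rises to a double bond and C8-C9 rises to a double bond, while C4-C8 drops to a single bond and C9-C5 drops to a single bond. In the product, C4 is the saturated ring carbon, bearing B6 and one hydrogen, and C2 is now an alkene carbon with one hydrogen.

The geometries come from B3LYP-D3(BJ)/def2-SVP; the barriers, electronic energies in the gas phase, count from the reactant at its lowest located minimum. From B3LYP-D3(BJ)/def2-SVP to B3LYP-D3(BJ)/def2-TZVP this step's barrier goes from 4.6 kcal/mol to 5.6 kcal/mol: by +1.0 kcal/mol. The moves of 92 steps computed alike in its class have the median +0.8 kcal/mol; between +0.3 kcal/mol and +1.5 kcal/mol fall eight of ten moves: this step lies inside that span. For a next step computed alike expect the barrier at B3LYP-D3(BJ)/def2-TZVP within 0.7 kcal/mol of its barrier at B3LYP-D3(BJ)/def2-SVP plus the class's median: eight of ten or more of the steps counted came within the allowance. This step's own barriers, 4.6 kcal/mol at B3LYP-D3(BJ)/def2-SVP and 5.6 kcal/mol at B3LYP-D3(BJ)/def2-TZVP, differ by 1.0 kcal/mol; once the median is added the distance is 0.2 kcal/mol (the sum: 5.4 kcal/mol): within the allowance. None of the 92 steps counted is this step.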